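`Clc1ccc([N:5]=[N+:4]=[N-:6])cc1.CO[C:3]#[CH:1]>>CO[c:3]1[n:5](-c2ccc(Cl)cc2)[n:4][n:6][cH:1]1`

`Clc1ccc([N:5]=[N+:4]=[N-:6])cc1.C[C:3]#[CH:1]>>C[c:3]1[n:5](-c2ccc(Cl)cc2)[n:4][n:6][cH:1]1`

Read from left to right, both reactions drawn here are of one class: each is a 1,3-dipolar cycloaddition of an azide to an alkyne.

One group is the whole difference between the two drawings: the methoxy member has a methoxy group on C3 of the alkyne, and the methyl member has a methyl group on that carbon. Everything else is shared. The azide in both is a benzene ring with a chlorine on one carbon and, straight across the ring, a chain of three nitrogens, attached through N5, with N4 in the middle and N6 at the free end. The alkyne in both is a terminal one: C1 carries a hydrogen, C3 carries the changed group, and a triple bond joins the two carbons. In the methoxy member the group is bound to C3 through its oxygen, in the methyl member through its carbon. Two bonds form in each reaction: N5-C3 and N6-C1. Nothing breaks as drawn: the nitrogen chain stays intact, and C3 stays bonded to C1. The changed group sits directly on C3, an atom that gains a bond. Each product is a triazole, a five-membered ring running from C3 through N5, N4, N6 and C1 back to C3. The chlorophenyl ring stands on N5, the hydrogen on C1, and the methoxy or methyl group on C3.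

Every barrier below is an electronic energy in the gas phase; the energies at both levels rest on the geometries optimised at B3LYP-D3(BJ)/def2-SVP; the two barriers have the same kind of zero: the separated molecules; a gap is called only where it is larger than 1.0 kcal/mol.

At B3LYP-D3(BJ)/def2-SVP one finds a barrier of 12.4 kcal/mol for the methoxy member and of 14.3 kcal/mol for the methyl member: the two lie 1.9 kcal/mol apart, and the methoxy member has the lower barrier.

At ωB97M-V/def2-TZVP the barrier is 18.2 kcal/mol for the methoxy member and 20.2 kcal/mol for the methyl member; the methoxy member's is the lower by 2.0 kcal/mol.

Between B3LYP-D3(BJ)/def2-SVP and ωB97M-V/def2-TZVP the two barriers move by +5.8 kcal/mol (the methoxy member) and +5.9 kcal/mol (the methyl member); with its sign, as the methyl member's barrier less the methoxy member's, the gap reads +1.9 kcal/mol and then +2.0 kcal/mol: a move of 0.1 kcal/mol.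

Across 697 counted pairs of 504 reactions in this class, the same change of level moves a barrier by 6.0 kcal/mol in the median and a pair's gap by 0.3 kcal/mol, sizes without sign; eight of ten gaps move by 0.7 kcal/mol or less; the order that is called at B3LYP-D3(BJ)/def2-SVP, in 370 pairs, stands at ωB97M-V/def2-TZVP in 315, is turned round in 1 and is too close to call in 54; this pair is among those counted.

For a further pair of this class, carry the gap over from B3LYP-D3(BJ)/def2-SVP to ωB97M-V/def2-TZVP unchanged and allow 0.7 kcal/mol, which covers eight cases of ten; a single barrier is another matter: its median move, 6.0 kcal/mol, is at least twice the gap's, 0.3 kcal/mol; the 0.7 kcal/mol comes from the spread of the gaps' moves and says nothing of the error of either level.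

Worked on this pair: a move of 0.1 kcal/mol, within the allowance of 0.7 kcal/mol; the pair's order holds: the methoxy member has the lower barrier at B3LYP-D3(BJ)/def2-SVP and at ωB97M-V/def2-TZVP.

How often such an estimate holds was counted on some computed cases of the class; for further cases it may hold less often.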